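What could the forecaster see, and what was hidden? It had the drawn structures, the list of bonds that change, and the question. It had no length, no bond order and no energy from any calculation. The reaction as drawn is `FC(F)(F)/[CH:1]=[CH:4]/[CH:6]=[CH2:3].CO/[CH:8]=[CH:9]/[N+](=O)[O-]>>CO[C@@H:8]1[C@@H:1](C(F)(F)F)[CH:4]=[CH:6][CH2:3][C@H:9]1[N+](=O)[O-]`. To fix the names: partner A is `[CH2:3]=[CH:6]/[CH:4]=[CH:1]/C(F)(F)F`, which bears C1, C3, C4 and C6, and partner B is `CO/[CH:8]=[CH:9]/[N+](=O)[O-]`, which bears C8 and C9. The trifluoromethyl group stands on C1, the methoxy group on C8 and the nitro group on C9. C3-C9 forms and C1-C8 forms, so a six-membered carbon ring closes. C6-C4 rises to a double bond, while C3-C6 drops to a single bond, and so do C4-C1 and C9-C8.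

From this the forecaster reasoned toward two unequal contacts. It thought that the trifluoromethyl group would draw density out of partner A and would leave C3 as the more available end. It reasoned that the methoxy oxygen would feed density toward C9. The forecaster concluded that the stronger contact should be the one between C3 and C9. The other contact was expected to stay long, because the forecaster pictured weak overlap at the substituted end of partner A. On the barrier, the forecaster argued that the substituents of both partners would be mismatched, so that the climb should be neither easy nor prohibitive. On the position of the saddle point, the forecaster judged that the ring would be only partly made, and it guessed a central transition state.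

What has to be known before anything else is whether there is one saddle point joining the two sides. In the calculation, the path runs in one stage, and the saddle point, an endo arrangement with a ring of six reacting atoms, has a single imaginary frequency of 511i cm-1.

How long is the contact between the unsubstituted end of partner A and the nitro-bearing carbon? The optimised structure has a C3-C9 distance of 2.19 Å at the transition state. The forecast of 2.08 Å for C3-C9 came out 0.11 Å too short, which counts as a hit.

And the contact at the trifluoromethyl-bearing carbon? Here the same structure shows a C1-C8 distance of 2.24 Å. For this length, the forecast of 2.60 Å for C1-C8 came out 0.36 Å too long.

Lengths alone do not say how much bonding there is, and a second measure is needed. A definition comes in at this point: by bond order is meant the Wiberg bond order in the IAO basis, by charge the IAO charge, at B3LYP-D3(BJ)/def2-SVP. By that measure, the bond order of C3-C9 at the transition state, 0.38, and that of C1-C8, 0.35, are about the same. The motion across the saddle point can be asked about as well: of the stretching of the two forming bonds in the imaginary mode, C3-C9 makes up 56%.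

How far along the way from reactants to product does the saddle point lie? Counted by bond order, on average the two forming bonds stand at 38% of their change in bond order at the transition state. On the position, then: the blind forecast that the transition state would be central does not hold: the saddle point is early.

What does it cost to bring the two molecules into these shapes? The convention has to be stated once: barriers are counted from the separated molecules; unless something else is named they are given in electronic energy, in the gas phase, at ωB97M-V/def2-TZVP//B3LYP-D3(BJ)/def2-SVP. Partner A needs 24.0 kcal/mol of electronic energy to distort partner A into its transition-state shape at B3LYP-D3(BJ)/def2-SVP in the gas phase. Partner B needs 13.4 kcal/mol of electronic energy to distort partner B into its transition-state shape at B3LYP-D3(BJ)/def2-SVP in the gas phase. Set against these two costs is an electronic interaction energy of -21.0 kcal/mol between the two distorted partners at the transition state at B3LYP-D3(BJ)/def2-SVP in the gas phase.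

Does the surrounding medium matter for the climb? In the polar case, going from the gas phase to the SMD (solvation model based on density) continuum model of acetonitrile at B3LYP-D3(BJ)/def2-SVP, in electronic energy, moves the barrier, counted from the separated molecules, by 0.5 kcal/mol, which counts as about the same.

Where does the path end in energy? The ring closure comes with a reaction energy of -45.0 kcal/mol in electronic energy between the separate, relaxed molecules of the two sides at ωB97M-V/def2-TZVP//B3LYP-D3(BJ)/def2-SVP in the gas phase.

How high, finally, is the saddle point, and how much does the answer depend on the method chosen? On fixed geometries, with the saddle point and the minima on both sides kept as optimised at B3LYP-D3(BJ)/def2-SVP, the barrier in electronic energy above the separated molecules in the gas phase comes to 16.3 kcal/mol at B3LYP-D3(BJ)/def2-SVP, 28.2 kcal/mol at B3LYP/6-31G(d), 18.0 kcal/mol at M06-2X/6-31G(d), 19.8 kcal/mol at PBE0-D3(BJ)/def2-TZVP and 23.9 kcal/mol at ωB97M-V/def2-TZVP. The blind forecast of 23.0 kcal/mol for the barrier in electronic energy above the separated molecules at ωB97M-V/def2-TZVP//B3LYP-D3(BJ)/def2-SVP in the gas phase came out 0.9 kcal/mol too low, which counts as a hit.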